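`C[Si](C)(C)[C:6]#[N+:5][O-:8].C[C:7]#[C:1]Br>>C[Si](C)(C)[c:6]1[n:5][o:8][c:7](C)[c:1]1Br`

`Clc1ccccc1[C:6]#[N+:5][O-:8].C[C:7]#[C:1]Br>>C[c:7]1[o:8][n:5][c:6](-c2ccccc2Cl)[c:1]1Br`

The pair shown is made of two reactions of a single class: each time, from left to right as drawn, a 1,3-dipolar cycloaddition of a nitrile oxide to an alkyne.

The single change between the two reactions is the group on C6: trimethylsilyl in the trimethylsilyl member, 2-chlorophenyl in the 2-chlorophenyl member. The left-hand side of each holds two separate molecules. One is the nitrile oxide, in which C6 is triply bonded to N5, and N5, with a formal positive charge, is bonded to O8, with a formal negative charge. The other is the alkyne, whose triple bond C1-C7 carries bromine on C1 and a methyl group on C7. The right-hand side of each holds one molecule, an isoxazole, whose five-membered ring runs through C6, N5, O8, C7 and C1. Two bonds stand there that the left-hand side lacks: C6-C1 and O8-C7. No link between two atoms is gone: C1-C7 and C6-N5, triple on the left, are double in the ring as drawn, and the formal charges on N5 and O8 have disappeared. The changed group stands directly on an atom whose bonds change, on both sides: on the left on the carbon of the nitrile oxide, on the right on a ring carbon between N5 and C1. In the trimethylsilyl member silicon is the atom bonded to C6; in the 2-chlorophenyl member a ring carbon of the group is, and the chlorine sits on the ring carbon adjacent to that one.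

Structures are not part of the comparison: reactants and products are those of B3LYP-D3(BJ)/def2-SVP, and so are the harmonic frequencies; either member's reaction energy is a difference between the separate, relaxed molecules of the two sides: right-hand side less left-hand side; the four reaction energies are computed at B3LYP-D3(BJ)/def2-SVP for the gas phase; two reaction energies within 1.0 kcal/mol of each other are too close to call; otherwise the more negative one is named as the lower; zero-point correction means adding, for each molecule, the energy that its harmonic vibrations keep at absolute zero. In electronic energy, -71.9 kcal/mol is computed as the reaction energy of the trimethylsilyl member, -81.8 kcal/mol as that of the 2-chlorophenyl member: a difference of 9.9 kcal/mol, and the 2-chlorophenyl member lies lower. In the zero-point-corrected energy the trimethylsilyl member shows a reaction energy of -68.5 kcal/mol, the 2-chlorophenyl member one of -78.0 kcal/mol; the two differ by 9.5 kcal/mol, with the 2-chlorophenyl member the lower. The difference, the 2-chlorophenyl member's reaction energy less the trimethylsilyl member's, is itself a reaction energy: that of a formal exchange, the 2-chlorophenyl member's reaction run forwards and the trimethylsilyl member's run backwards. As the kind of energy changes, the trimethylsilyl member's reaction energy shifts by +3.4 kcal/mol, the 2-chlorophenyl member's by +3.8 kcal/mol; the difference between the two changes by 0.4 kcal/mol, from -9.9 kcal/mol to -9.5 kcal/mol. The count for this class covers 245 pairs built from 172 reactions: signs aside, the median is 4.8 kcal/mol for a reaction energy's shift and 0.2 kcal/mol for a difference's change, and 0.4 kcal/mol bounds the change in eight pairs out of ten; ranking is possible in electronic energy for 156 pairs: in the zero-point-corrected energy the ranking comes out the same in 152, opposite in none, too close to call in 4; this pair was itself counted for the class. If a further pair from the class is to be judged, the difference in electronic energy serves as the estimate in the zero-point-corrected energy, to within 0.4 kcal/mol eight times out of ten; of the 156 ranked pairs the ranking survives in 152; for a single reaction energy the median shift is 4.8 kcal/mol: at least twice a difference's 0.2 kcal/mol; the accuracy of the harmonic treatment is not what these counts test. This pair: a change of 0.4 kcal/mol in the difference, within the 0.4 kcal/mol that covers eight pairs in ten; the 2-chlorophenyl member stays the lower member, in electronic energy and in the zero-point-corrected energy.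

How often such an estimate holds was counted on some computed cases of the class; for further cases it may hold less often.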